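Let us write the step up on the board and look at it for a while: `C[C:4](=[O:9])[CH:5]=[C:10]=[O:3].CC(C)[C:2]#[CH:7]>>CC(C)[c:2]1[c:10](=[O:3])[cH:5][c:4](C)[o:9][cH:7]1`. In the left molecule a methyl group sits on C4, and C4 carries O9 as a carbonyl oxygen. Next to it stands C5, with one hydrogen, and C5 leads on to C10, which is double-bonded to both C5 and O3. In the second molecule an isopropyl group sits on C2, and the other end of the triple bond, C7, carries a hydrogen.

Two bonds form, O9-C7 and C10-C2. Then O9-C4 drops to a single bond, C5-C10 drops to a single bond, C2-C7 drops from a triple to a double bond, and C4-C5 gains double-bond character. The methyl group stays on its carbon, and the isopropyl group stays on its carbon. The product is a six-membered ring with one oxygen in it. As drawn, from left to right, this step is a [4+2] cycloaddition of an alpha-oxoketene with an alkyne to a 4H-pyran-4-one.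

One saddle point can carry several numbers under the name of barrier, all of them correct. How high is this one? How much does that number move when the same structures go to other methods? How far does the surrounding medium move it? And where does the path end?

We fix our terms now: the level is ωB97M-V/def2-TZVP//B3LYP-D3(BJ)/def2-SVP in the gas phase and the energies are given in electronic energy, unless something else is named; a barrier is counted from the separated molecules. The calculation finds a barrier in electronic energy above the separated molecules at ωB97M-V/def2-TZVP//B3LYP-D3(BJ)/def2-SVP in the gas phase that comes to 23.6 kcal/mol.

Let us set the methods side by side: keeping the structures of the saddle point and of the minima on both sides as B3LYP-D3(BJ)/def2-SVP gave them, the barrier in electronic energy above the separated molecules in the gas phase is 15.1 kcal/mol at B3LYP-D3(BJ)/def2-SVP, 20.4 kcal/mol at B3LYP/6-31G(d), 24.7 kcal/mol at M06-2X/def2-TZVP, 20.8 kcal/mol at ωB97X-D/def2-SVP and 23.6 kcal/mol at ωB97M-V/def2-TZVP. Now we walk along that row one entry at a time, each against the method that made the geometries. Going from B3LYP-D3(BJ)/def2-SVP to B3LYP/6-31G(d)//B3LYP-D3(BJ)/def2-SVP, in electronic energy in the gas phase, raises the barrier, counted from the separated molecules, by 5.3 kcal/mol. Next on the board, going from B3LYP-D3(BJ)/def2-SVP to M06-2X/def2-TZVP//B3LYP-D3(BJ)/def2-SVP, in electronic energy in the gas phase, raises the barrier, counted from the separated molecules, by 9.6 kcal/mol. The third entry reads like this: going from B3LYP-D3(BJ)/def2-SVP to ωB97X-D/def2-SVP//B3LYP-D3(BJ)/def2-SVP, in electronic energy in the gas phase, raises the barrier, counted from the separated molecules, by 5.7 kcal/mol.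

Last come the surroundings, with four continuum treatments to go through, each a calculation of its own. We begin with this one: going from the gas phase to a conductor-like polarizable continuum model of acetonitrile at B3LYP-D3(BJ)/def2-SVP, in electronic energy, raises the barrier, counted from the separated molecules, by 3.4 kcal/mol. Beside it we write that going from the gas phase to the SMD (solvation model based on density) continuum model of acetonitrile at B3LYP-D3(BJ)/def2-SVP, in electronic energy, raises the barrier, counted from the separated molecules, by 3.4 kcal/mol. We turn to the third treatment, where going from the gas phase to a conductor-like polarizable continuum model of toluene at B3LYP-D3(BJ)/def2-SVP, in electronic energy, raises the barrier, counted from the separated molecules, by 1.8 kcal/mol. For the fourth, going from the gas phase to the SMD (solvation model based on density) continuum model of toluene at B3LYP-D3(BJ)/def2-SVP, in electronic energy, raises the barrier, counted from the separated molecules, by 2.0 kcal/mol.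

Where does the step lead? The path shows a reaction energy of -59.0 kcal/mol in electronic energy between the minima at the two ends of the path at B3LYP-D3(BJ)/def2-SVP in the gas phase. It also shows a reaction energy of -53.4 kcal/mol in electronic energy between the minima at the two ends of the path at ωB97M-V/def2-TZVP//B3LYP-D3(BJ)/def2-SVP in the gas phase.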